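`C[Si:8](C)(C)[N:3]1C[C@H](C(F)F)[C:2]1=[O:7]`

The bonds to look at are Si8-O7 and Si8-N3, in this reaction: `C[Si:8](C)(C)[N:3]1C[C@H](C(F)F)[C:2]1=[O:7]>>C[Si:8](C)(C)[O:7][C:2]1=[N:3]C[C@@H]1C(F)F`. The step drawn here, read from left to right, is a 1,3-shift of a silyl group from nitrogen to oxygen.

The molecule on the left is a four-membered lactam. Its ring holds one nitrogen and three carbons. The ring nitrogen, N3, is bonded to the carbonyl carbon C2, to a ring methylene and to the silicon Si8 of a trimethylsilyl group. C2 carries the carbonyl oxygen O7 and is also bonded to a ring carbon that bears one hydrogen and a difluoromethyl group.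

The molecule on the right is a four-membered cyclic imidate. Its ring also holds one nitrogen and three carbons. The trimethylsilyl group now stands on O7, and O7 links Si8 to C2. On the product side, Si8-O7 is the new bond and Si8-N3 is gone. N3-C2 rises to a double bond, and C2-O7 drops to a single bond. N3 has two neighbours in the product, both of them ring carbons, and it carries no substituent outside the ring.

By reaction energy is meant the difference between the reactant and the product, each at its lowest located minimum; the geometries come from B3LYP-D3(BJ)/def2-SVP and stay the same at both levels; all energies are electronic energies in the gas phase. From B3LYP/def2-SVP to B3LYP-D3(BJ)/def2-SVP this step's reaction energy goes from 11.1 kcal/mol to 12.7 kcal/mol, a shift of +1.6 kcal/mol. Among the 198 steps counted for this class, the median shift is +1.9 kcal/mol, with eight of ten between +1.0 kcal/mol and +3.6 kcal/mol; this step is among those counted and lies inside that span. As to a further step of the class, the estimate of the reaction energy at B3LYP-D3(BJ)/def2-SVP is the value at B3LYP/def2-SVP plus 1.9 kcal/mol, allowing 1.7 kcal/mol (how far that span reaches from its median); that margin is on the change of level alone. This step by the rule: 11.1 kcal/mol plus 1.9 kcal/mol comes to 13.0 kcal/mol; the value computed at B3LYP-D3(BJ)/def2-SVP is 12.7 kcal/mol; the two values lie 0.3 kcal/mol apart, inside the margin.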